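`C[NH:4]C.C[CH2:8][C:5]#N`

C5 is the carbon of a cyano group and carries C8, the methylene carbon of an ethyl group. N4 bears two methyl groups and H4. The reaction as drawn is `C[NH:4]C.C[CH2:8][C:5]#N>>C[CH3:8].C[N:4](C)[C:5]#N`. In this one step C8-H4 forms, C5-N4 forms, N4-H4 breaks and C8-C5 breaks. The reacting atoms form a ring of four atoms at the transition state.

The forecaster reasoned that the amine nitrogen N4 would attack the mildly electrophilic C5 first. Only with that contact partly made should C8-C5 weaken enough for the ethyl fragment to depart. The departing C8 would then abstract H4 from the nitrogen, and that hydrogen shift should lag behind C5-N4. The forecaster concluded that the path would run in two stages. The forecaster judged the overall reaction to be roughly thermoneutral, since a carbon-hydrogen and a carbon-nitrogen bond would form while a carbon-carbon and a nitrogen-hydrogen bond would break. From that balance the forecaster inferred a transition state near the middle of the path. The forecaster argued that the barrier would have to pay for breaking a strong carbon-carbon bond and a nitrogen-hydrogen bond, with poor overlap for the hydrogen transfer in the four-membered arrangement.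

Now to the path itself, followed from the reactant end. Unless something else is named, an energy here is an electronic energy at B3LYP-D3(BJ)/def2-SVP in the gas phase, and a barrier is counted from the complex of the two partners. The bond orders are of Wiberg's kind, in the IAO basis.

Where does the transition state lie? The transition state comes at 69% of the stretch of the path in which the bonds change. For the ring of C8, H4, N4 and C5, 69% into the stretch of the path in which the bonds change, the electronic energy at B3LYP-D3(BJ)/def2-SVP in the gas phase stands at 90.5 kcal/mol above the complex of the two partners; C8-H4 is 1.58 Å long (bond order 0.27), C5-N4 is 1.47 Å long (0.90), N4-H4 is 1.20 Å long (0.52), C8-C5 is 2.14 Å long (0.34). The summit carries a barrier of 94.6 kcal/mol in electronic energy above the complex of the two partners at ωB97M-V/def2-TZVP//B3LYP-D3(BJ)/def2-SVP in the gas phase. The path's own profile has a barrier of 90.5 kcal/mol in electronic energy above the complex of the two partners at B3LYP-D3(BJ)/def2-SVP in the gas phase. The blind forecast of 62.0 kcal/mol for the barrier in electronic energy above the complex of the two partners at B3LYP-D3(BJ)/def2-SVP in the gas phase came out 28.5 kcal/mol too low. On the placing of this saddle point, the blind forecast that the transition state would be central holds: the four forming and breaking bonds have made 54% of their change in bond order at the transition state, on average: by that measure (under 40% early, over 60% late) it is central; where it lies on the way, in per cent of the stretch, is another measure.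

Do the bonds change together or one after the other? The blind forecast that C5-N4 would change before N4-H4 along the path holds: along the path C5-N4 changes before N4-H4. For the two bonds at N4, C5-N4 reaches half of its change at 40% of the stretch of the path in which the bonds change, and N4-H4 reaches half of its change at 70% of that stretch. For the two bonds to H4, along the path N4-H4 and C8-H4 change together. For the path as a whole, the blind forecast that the path would run in two stages does not hold: the path runs in one stage.

The atom to watch next is H4. 98% into the stretch of the path in which the bonds change, the electronic energy at B3LYP-D3(BJ)/def2-SVP in the gas phase stands at 33.5 kcal/mol above the complex of the two partners; C8-H4 is 1.08 Å long (bond order 0.88), C5-N4 is 1.37 Å long (1.10), N4-H4 is 1.77 Å long (0.04), C8-C5 is 2.45 Å long (0.02). The point at 98% of that stretch is not the path's end: its energy stands 28.8 kcal/mol above the minimum at the product end of the path. The calculation gives a 4.7 kcal/mol reaction energy in electronic energy between the minima at the two ends of the path at B3LYP-D3(BJ)/def2-SVP in the gas phase.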